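Which bonds change when this aryl azide adds across the double bond of cyclopropene, and how high is the barrier of that step?

The ring of atoms in which the bonds change belongs to the reaction `Cc1ccc([N:3]=[N+:7]=[N-:9])cc1.C1[CH:1]=[CH:6]1>>Cc1ccc([N:3]2[N:7]=[N:9][C@@H:6]3C[C@H:1]23)cc1`, and at the saddle point it holds five atoms: N3, N7, N9, C6 and C1. The azide `Cc1ccc([N:3]=[N+:7]=[N-:9])cc1` is a chain of three nitrogens, N3, N7 and N9, with N3 bonded to the six-membered carbon ring. N7 bears the formal plus charge and N9 the formal minus charge, and the chain is drawn with two double bonds, N3-N7 and N7-N9. The other reactant, `[CH:6]1=[CH:1]C1`, is a three-membered carbon ring with one double bond, C1-C6, and one methylene carbon.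

The two ends of the azide chain are N3 and N9, and the two ends of the double bond are C1 and C6. The chain adds across the double bond by its ends: N3 meets C1, N9 meets C6, and N7 stays in the chain between them. Two bonds form, N3-C1 and N9-C6, and no bond breaks. C1-C6 drops to a single bond, and the three-membered ring stays. N3-N7 also drops to a single bond, while N7-N9 is drawn double in the product. The product `Cc1ccc(N2N=N[C@@H]3C[C@@H]32)cc1` has a five-membered ring of three nitrogens and two carbons, fused to the three-membered ring, and it bears no formal charge.

Each number in a solvent rests on single points at the gas-phase geometries, in electronic energy at B3LYP-D3(BJ)/def2-SVP, and is set against the gas phase; the barrier is counted from the complex of the two partners; up to 0.5 kcal/mol counts as about the same. For this step the calculation gives a barrier of 14.0 kcal/mol in the gas phase. The methyl group on the six-membered carbon ring stands para to N3 as drawn and takes no part in the bond changes. With the conductor-like model, acetonitrile raises the barrier by 0.3 kcal/mol; toluene raises it by 0.2 kcal/mol: both count as about the same as in the gas phase. C1 and C6 each bear one hydrogen as drawn, and the methylene carbon joined to both takes no new bond. With SMD, acetonitrile lowers the barrier by 0.6 kcal/mol; toluene lowers it by 0.9 kcal/mol. The two continuum models part most for toluene: SMD gives a barrier 1.1 kcal/mol lower than the conductor-like model. The charges are IAO charges. The labelled atoms are the three azide nitrogens N3, N7 and N9 and the two ring carbons C1 and C6 of the double bond; at them N3-C1 and N9-C6 form, and N3-N7 and C1-C6 drop to single bonds. At the transition state the labelled atoms bear 0.20 e less charge, signs aside, than at the reactant end of the path. In every 100 steps computed alike whose labelled atoms bear over 0.10 e less charge, signs aside, at the transition state, acetonitrile in the conductor-like model lowers the barrier in 31, raises it in 34 and leaves it about the same in 35: this step belongs to the 35 with about the same barrier; in SMD acetonitrile lowers this step's barrier.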